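`C[C:1](=[O:7])[CH:6]=[C:5]=[O:3].Brc1ccc([C:10]#[CH:9])cc1`

Look first at what sits on the reacting atoms. You have a methyl group on C1, which also bears the carbonyl oxygen O7. C6 carries one hydrogen and links C1 to the ketene carbon C5, whose oxygen is O3. In the other partner, C9 is the alkyne end with its hydrogen, and C10 bears the bromophenyl ring. Here is the reaction as drawn: `C[C:1](=[O:7])[CH:6]=[C:5]=[O:3].Brc1ccc([C:10]#[CH:9])cc1>>C[c:1]1[o:7][cH:9][c:10](-c2ccc(Br)cc2)[c:5](=[O:3])[cH:6]1`.

As drawn, from left to right, this step is a [4+2] cycloaddition of an alpha-oxoketene with an alkyne to a 4H-pyran-4-one.

Now read the bonds off the drawing. O7-C9 and C5-C10 are the two new bonds. C1-C6 gains double-bond character, C9-C10 drops from a triple to a double bond, and O7-C1 and C6-C5 drop to a single bond. The new ring of the product has six atoms.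

What might you work out from these structures alone? One would expect C5 to be the most electrophilic site and O7 to be a weak terminus. The forecaster reasoned that the alkyne should engage C5 first, so that C5-C10 would change before O7-C9. The forecaster expected the bromophenyl group on C10 to delocalize charge and keep a zwitterion from dropping out, a mistaken premise: forming C5-C10 first would put the positive charge on C9, out of conjugation with that group, and delocalization would stabilize a zwitterion rather than prevent one. It concluded that a single transition state should carry the system in one stage. The forecaster judged the alkyne a poor partner with no strong polar group, and it thought the electrophilic C5 should help lower the barrier. The forecaster argued that the strong pull toward the product should keep the transition state from being late. It concluded that the uneven making of the two bonds would place the transition state centrally.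

Now you can turn to the calculation. For what comes next, note that energies are given in electronic energy at B3LYP-D3(BJ)/def2-SVP in the gas phase, unless something else is named, and a barrier is counted from the complex of the two partners. Note as well that by bond order is meant the Wiberg bond order in the IAO basis.

Keep your eye on O7 and C9, and on C5 and C10. At 4% of the stretch of the path in which the bonds change the electronic energy at B3LYP-D3(BJ)/def2-SVP in the gas phase is 16.5 kcal/mol above the complex of the two partners, with O7-C9 at 2.30 Å (bond order 0.08), C5-C10 at 2.58 Å (0.06).

How high is the barrier? The climb comes out as a 23.2 kcal/mol barrier in electronic energy above the complex of the two partners at B3LYP-D3(BJ)/def2-SVP in the gas phase. Beside it stands a 28.9 kcal/mol barrier in electronic energy above the complex of the two partners at ωB97M-V/def2-TZVP//B3LYP-D3(BJ)/def2-SVP in the gas phase. The blind forecast of 24.0 kcal/mol for the barrier in electronic energy above the complex of the two partners at B3LYP-D3(BJ)/def2-SVP in the gas phase came out 0.8 kcal/mol too high, which counts as a hit.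

Where does the transition state lie? The transition state lies at 35% of the stretch of the path in which the bonds change. The blind forecast that the transition state would be central does not hold: judged by how far the bond changes have come, the transition state is early.

Now the shape of the path. The forecast that the path would run in one stage holds: the path runs in one stage.

How do C5-C10 and O7-C9 compare at the transition state? C5-C10 and O7-C9 are about equally far along at the transition state. Across the stretch as a whole, C5-C10 is half changed at 53% of the stretch of the path in which the bonds change, and O7-C9 is half changed at 54% of that stretch. As for the sequence, the blind forecast that C5-C10 would change before O7-C9 along the path stays open: the calculation does not settle it.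

Look once more at O7 and C9, and at C5 and C10. At 100% of the stretch of the path in which the bonds change the electronic energy at B3LYP-D3(BJ)/def2-SVP in the gas phase is 34.0 kcal/mol below the complex of the two partners, with O7-C9 at 1.41 Å (bond order 1.04), C5-C10 at 1.53 Å (0.98). The point at 100% of that stretch is not the path's end: its energy stands 22.0 kcal/mol above the minimum at the product end of the path. The calculation gives a reaction energy in electronic energy between the minima at the two ends of the path at B3LYP-D3(BJ)/def2-SVP in the gas phase that comes to -56.0 kcal/mol.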